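`N#Cc1ccc([C@H:9]2[CH:8]=[C:2](C(F)(F)F)[O:5]2)cc1`

As drawn, the trifluoromethyl group sits on C2, a ring carbon bonded to O5, and a phenyl ring with a cyano group para to its point of attachment sits on C9, the saturated ring carbon also bonded to O5: `N#Cc1ccc([C@H:9]2[CH:8]=[C:2](C(F)(F)F)[O:5]2)cc1>>N#Cc1ccc(/[CH:9]=[CH:8]/[C:2](C(F)(F)F)=[O:5])cc1`. The reactant has one ring of four atoms, three of them carbon and one of them oxygen, and that ring holds one carbon-carbon double bond. C8 stands between the two substituted ring carbons and carries one hydrogen; a double bond joins it to C2 and a single bond joins it to C9. C9 carries one hydrogen as well and is the stereogenic centre of the reactant. In the reaction, O5-C9 breaks and the ring opens to a chain; no new pair of atoms becomes bonded. C8-C9 rises to a double bond, drawn in the (E) form, and C2-C8 drops to a single bond. O5-C2 rises to a double bond, which makes C2 a ketone carbon and leaves O5 bonded to C2 alone. C9 is no longer stereogenic: it now bears its hydrogen and the aryl ring on a doubly bonded carbon. We have computed 54 reactions of this reaction's class ourselves and counted them into a card (a summary in numbers, counted over reactions of one class); as drawn, each of them is a four-electron ring opening of a 2H-oxete; they all start from a 2H-oxete with a group at position 2, the saturated carbon, a 3-methyl or 4-methyl-2H-oxete with a group at position 2, a 2-methyl-2H-oxete with a group at position 3 or 4, or a 2H-oxete with a trifluoromethyl group at position 4 and a group at position 2; of each the card counts the path that forms the new stereogenic double bond in the (E) form. Energies are electronic energies at ωB97M-V/def2-TZVP//B3LYP-D3(BJ)/def2-SVP in the gas phase; a barrier counts from the minimum at the reactant end of the path. The card's median barrier is 21.2 kcal/mol, and eight of ten of its barriers lie between 15.2 kcal/mol and 27.5 kcal/mol. On its own members, one left out at a time, the card's estimate errs by 3.9 kcal/mol on the mean and stays within two kcal/mol for 31% of them. Estimated from the other members alone, this reaction's barrier is 21.3 kcal/mol. The calculation on this reaction itself puts the barrier at 21.1 kcal/mol. Held against the range that eight in ten of the card's barriers fill, this barrier lies inside it. By 0.2 kcal/mol the estimate is too high: a miss smaller than the card's mean error, 3.9 kcal/mol. At the saddle point, eight of ten of the card's reactions show O5-C9 at 1.96 Å to 2.01 Å; estimate 1.98 Å, calculation 1.98 Å.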